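The ring in which the bonds change at the saddle point of `C/[CH:6]=[CH:5]/[CH:8]=[CH:3]/C#N.C[C:2]#[C:9]C#N>>C[C@H:6]1[CH:5]=[CH:8][C@@H:3](C#N)[C:9](C#N)=[C:2]1C` holds six atoms: C6, C5, C8, C3, C9 and C2.

As drawn, from left to right, this step is a Diels-Alder reaction with an alkyne as the dienophile.

Four of these atoms belong to the diene `C/[CH:6]=[CH:5]/[CH:8]=[CH:3]/C#N`: C6 carries a methyl group, C3 carries a cyano group, and C5 and C8 link the two. The other two belong to the alkyne `C[C:2]#[C:9]C#N`, where C2 carries a methyl group and C9 a cyano group. The drawing pairs C6 with C2 and C3 with C9, so the two new bonds are C6-C2 and C3-C9. C6-C5 and C8-C3 each drop to a single bond, C5-C8 rises to a double bond, and C2-C9 passes from a triple bond to a double bond. The product `C[C:2]1=[C:9](C#N)[C@H:3](C#N)[CH:8]=[CH:5][C@@H:6]1C` is a six-membered ring with its two carbon-carbon double bonds at C5-C8 and C2-C9.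

The saddle point and the minima on both sides were optimised at B3LYP-D3(BJ)/def2-SVP in the gas phase, and every other level in this discussion is a single point on those structures. Unless something else is named, an energy here is an electronic energy at B3LYP-D3(BJ)/def2-SVP in the gas phase and a barrier is counted from the separated molecules. What does each of the other levels do to the barrier of this step, in which direction and by how much? And what value does the barrier then take at each level?

Take the change of basis set on its own: set against B3LYP-D3(BJ)/def2-SVP, B3LYP-D3(BJ)/6-31G(d)//B3LYP-D3(BJ)/def2-SVP moves the barrier, counted from the separated molecules, by 0.6 kcal/mol: the two values count as about the same; both barriers are in electronic energy in the gas phase. The two remaining levels change the functional and the basis set in one move. Here, set against B3LYP-D3(BJ)/def2-SVP, M06-2X/6-311+G(d,p)//B3LYP-D3(BJ)/def2-SVP raises the barrier, counted from the separated molecules, by 4.1 kcal/mol; both barriers are in electronic energy in the gas phase. Then, set against B3LYP-D3(BJ)/def2-SVP, ωB97X-D/6-311+G(d,p)//B3LYP-D3(BJ)/def2-SVP raises the barrier, counted from the separated molecules, by 6.0 kcal/mol; both barriers are in electronic energy in the gas phase.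

With the shifts told, the barriers themselves can stand in a row. In the calculation, keeping the structures of the saddle point and of the minima on both sides as B3LYP-D3(BJ)/def2-SVP gave them, the barrier in electronic energy above the separated molecules in the gas phase is 21.9 kcal/mol at B3LYP-D3(BJ)/def2-SVP, 21.3 kcal/mol at B3LYP-D3(BJ)/6-31G(d), 26.0 kcal/mol at M06-2X/6-311+G(d,p) and 27.9 kcal/mol at ωB97X-D/6-311+G(d,p).

What of the other end of the path, the product set against the starting molecules? How much energy does each level assign to the whole step? The calculation gives a reaction energy of -50.7 kcal/mol in electronic energy between the separate, relaxed molecules of the two sides at B3LYP-D3(BJ)/def2-SVP in the gas phase. Next stands a reaction energy of -51.3 kcal/mol in electronic energy between the separate, relaxed molecules of the two sides at B3LYP-D3(BJ)/6-31G(d)//B3LYP-D3(BJ)/def2-SVP in the gas phase. Then comes a reaction energy of -52.5 kcal/mol in electronic energy between the separate, relaxed molecules of the two sides at M06-2X/6-311+G(d,p)//B3LYP-D3(BJ)/def2-SVP in the gas phase. The series ends with a reaction energy of -54.5 kcal/mol in electronic energy between the separate, relaxed molecules of the two sides at ωB97X-D/6-311+G(d,p)//B3LYP-D3(BJ)/def2-SVP in the gas phase.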